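Student: In `C[c:7]1[n:11][cH:6][cH:9][n:2][n:8]1.CC(C)[C:5](C)=[CH2:4]>>CC(C)[C@:5]1(C)[C@H:9]2[CH:6]=[N:11][C@:7](C)([N:8]=[N:2]2)[CH2:4]1`, which bonds have to be made and which broken, and between which atoms?

Tutor: C7-C4 and C9-C5 have to be made. The step drawn here, read from left to right, is a Diels-Alder reaction of an azine with an alkene or allene. The azine `C[c:7]1[n:11][cH:6][cH:9][n:2][n:8]1` is a six-membered ring of three nitrogens and three carbons, with N2 and N8 adjacent. The alkene `[CH2:4]=[C:5](C)C(C)C` has its double bond between C4 and C5. In the azine, C7 carries a methyl group and C9 a hydrogen. In the alkene, C4 is a methylene end, and C5 carries a methyl group and an isopropyl group. No atom pair bonded on the left comes apart on the right; what is given up is double-bond character. C4-C5 drops to a single bond. In the ring, C7-N8, N2-C9, C7-N11 and C6-C9 each drop to a single bond, while N8-N2 and N11-C6 each rise to a double bond. The product `CC(C)[C@@:5]1(C)[CH2:4][C@:7]2(C)[N:11]=[CH:6][C@H:9]1[N:2]=[N:8]2` is one bicyclic molecule. C7 and C9 are its bridgeheads, linked by three bridges of two atoms each: N8 and N2, N11 and C6, C4 and C5.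

Each reaction energy is the difference between the separate, relaxed molecules of the two sides: what the product side has, less what the reactant side has; energies, geometries and harmonic frequencies alike come from B3LYP-D3(BJ)/def2-SVP, gas phase; throughout this class two molecules become one; 298.15 K, every species an ideal gas at 1 atm. This step's reaction energy: -11.9 kcal/mol in electronic energy, 8.3 kcal/mol in free energy; the correction is +20.2 kcal/mol. +17.3 kcal/mol is the entropy term by itself: two freely moving molecules have become one, which trades translation and rotation for vibration; the rest of the correction, +2.9 kcal/mol, is zero-point energy and thermal enthalpy. Taking every class together, over 22,021 computed steps in which two molecules become one, none larger than 28 non-hydrogen atoms, the corrections centre on a median of +18.1 kcal/mol, with four in five between +16.1 kcal/mol and +19.7 kcal/mol; for a similar step of a class not counted here: add 18.1 kcal/mol to its electronic reaction energy; margin 2.0 kcal/mol. That margin comes from the classes counted, most of them cycloadditions, and does not hold for every class: many steps that join two molecules add only about 15 kcal/mol. Counting this class alone, 586 steps give a median correction of +18.7 kcal/mol, four in five between +17.4 kcal/mol and +20.2 kcal/mol; this step lies at the upper end of that range. The reaction energy in free energy of a further step of this class is estimated by its electronic reaction energy plus 18.7 kcal/mol, the margin being 1.5 kcal/mol, that range's farthest reach from its median; it is the correction's spread that the margin measures: how accurate the reaction energy is at this level is another matter. This step by the coarser rule: 6.2 kcal/mol, against 8.3 kcal/mol from the calculation, a gap of 2.1 kcal/mol, outside that rule's margin of 2.0 kcal/mol. Worked with the class's median, -11.9 kcal/mol plus 18.7 kcal/mol comes to 6.8 kcal/mol, 1.5 kcal/mol from the computed 8.3 kcal/mol, inside the class's margin of 1.5 kcal/mol; on this step the class's rule is the closer of the two.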